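`CC1(C)C[C@H:4]2[C:5](=O)[O:8][C@@H:6]1[CH:9]=[CH:3]2>>O=[C:5]=[O:8].CC1(C)C[CH:4]=[CH:3][CH:9]=[CH:6]1`

`C[C@]1(Br)C[C@@H:4]2[C:5](=O)[O:8][C@H:6]1[CH:9]=[CH:3]2>>O=[C:5]=[O:8].C[C@]1(Br)C[CH:4]=[CH:3][CH:9]=[CH:6]1`

The two reactions drawn here belong to one class: read from left to right, each is a retro-Diels-Alder loss of carbon dioxide from the bicyclic adduct of a 2-pyrone and an alkene.

The single change between the two structures stands on one ring carbon: the methyl member carries two methyl groups there, and the bromo member carries one methyl group and a bromine atom. Each reactant is a bicyclic lactone with C4 and C6 as its bridgeheads. Three bridges of two atoms each link them: C5 and O8, with the carbonyl at C5; C3 and C9, joined by a double bond; and a methylene carbon, bonded to C4, with the substituted carbon, bonded to C6. In both reactions C4-C5 and C6-O8 break in the same step, and no bond forms between atoms that were apart. C4-C3 and C9-C6 each rise to a double bond, C3-C9 drops to a single bond, and O8-C5 rises to a double bond. The changed group therefore sits next to C6, an atom of a breaking bond, on a carbon that itself takes part in no bond change. The products are carbon dioxide, which carries C5 and O8, and a cyclohexadiene whose ring keeps the substituted carbon with its two groups.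

Which barrier is the lower is said only for gaps over 1.0 kcal/mol; both members' barriers are counted from the reactant at its lowest located minimum; the barriers are given at B3LYP-D3(BJ)/def2-SVP, in the gas phase, all of them; both kinds of energy rest on the geometries computed at B3LYP-D3(BJ)/def2-SVP, and the harmonic frequencies are computed there too; the zero-point-corrected energy is the electronic energy plus the zero-point energy of the harmonic vibrations.

The methyl member's barrier stands at 32.1 kcal/mol and the bromo member's at 30.9 kcal/mol in electronic energy; between the two lies a gap of 1.2 kcal/mol, the bromo member being the lower.

In the zero-point-corrected energy, the methyl member has a barrier of 29.6 kcal/mol and the bromo member one of 28.4 kcal/mol: the two lie 1.2 kcal/mol apart, and the bromo member has the lower barrier.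

The methyl member's barrier moves by -2.5 kcal/mol from electronic energy to the zero-point-corrected energy, the bromo member's by -2.5 kcal/mol; the gap, the bromo member's barrier less the methyl member's, stays at -1.2 kcal/mol: unchanged to the tenth.

For the 115 pairs counted in this class, which 117 reactions make up, the same change of the kind of energy moves a barrier by 2.6 kcal/mol in the median and a pair's gap by 0.1 kcal/mol, sizes without sign; eight of ten gaps move by 0.1 kcal/mol or less; taken over the 26 pairs whose gap is called in electronic energy: the same order in the zero-point-corrected energy in 24, the other order in none, too close to call in 2; the class's count takes in this pair too.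

Where a further pair of the class comes in, the gap in electronic energy carries over to the zero-point-corrected energy as it is, within 0.1 kcal/mol in eight cases of ten; a single barrier is another matter: its median move, 2.6 kcal/mol, is at least twice the gap's, 0.1 kcal/mol; none of these numbers says how accurate the harmonic treatment is.

For this pair the gap's move is 0.0 kcal/mol: within the 0.1 kcal/mol that covers eight cases of ten; and the order stands: the lower barrier is the bromo member's in electronic energy and in the zero-point-corrected energy.

How often such an estimate holds was counted on some computed cases of the class; for further cases it may hold less often.

B3LYP-D3(BJ)/def2-SVP puts the electronic barriers too low: on the same geometries ωB97M-V/def2-TZVP gives 39.1 kcal/mol for the methyl member and 38.9 kcal/mol for the bromo member. By those values the two barriers are too close to rank. With zero-point energy, by the same corrections as above, they become 36.6 kcal/mol for the methyl member and 36.4 kcal/mol for the bromo member, so there the two barriers are too close to rank.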